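Start with the groups at the reacting atoms, and you will find them all in the drawing: `C[S@:7](=O)[O:2][CH2:4][C:8](c1ccccc1F)=[CH2:9]>>C[S@@:7](=O)([CH2:9][C:8](c1ccccc1F)=[CH2:4])=[O:2]`. The step drawn here, read from left to right, is a [2,3] rearrangement of an allyl sulfinate to an allyl sulfone. What do you see on the left? The allyl sulfinate `[CH2:9]=[C:8]([CH2:4][O:2][S@:7](C)=O)c1ccccc1F`. Its sulfur, S7, carries a methyl group, one doubly bonded oxygen and the singly bonded oxygen O2. O2 is bonded to the methylene carbon C4, and C4 is joined to C8. C8 bears a phenyl ring with fluorine on the ring carbon next to the point of attachment, and C8 is doubly bonded to the terminal methylene carbon C9. What stands on the right? The allyl sulfone `[CH2:4]=[C:8]([CH2:9][S:7](C)(=O)=[O:2])c1ccccc1F`, where S7 carries the methyl group, two doubly bonded oxygens, one of them O2, and the methylene carbon C9. S7 is drawn as a stereocentre on the left, and its two oxygens on the right are drawn alike. Which bonds are new, and which are gone? C9-S7 forms and C4-O2 breaks. C8-C4 rises to a double bond, C9-C8 drops to a single bond, and O2-S7 rises to a double bond. C4 is now the terminal methylene carbon. Reaction energies are differences between the reactant and the product, each at its lowest located minimum; the geometries come from B3LYP-D3(BJ)/def2-SVP and stay the same at both levels; the energies are electronic, in the gas phase. The reaction energy of this step is 3.1 kcal/mol at B3LYP-D3(BJ)/def2-SVP, -11.3 kcal/mol at B3LYP-D3(BJ)/def2-TZVP: a shift of -14.4 kcal/mol; the two levels give the reaction energy opposite signs. Among the 97 steps counted for this class, the median shift is -14.5 kcal/mol and eight of ten fall between -15.4 kcal/mol and -13.2 kcal/mol; among those counted, this step lies inside that span. For a further step in this class, the reaction energy at B3LYP-D3(BJ)/def2-TZVP is estimated as the one at B3LYP-D3(BJ)/def2-SVP less 14.5 kcal/mol, allowing 1.3 kcal/mol (how far the span above reaches from its median); what the margin covers is the shift's spread among the counted steps, not the error of either level. For this step the rule yields 3.1 kcal/mol less 14.5 kcal/mol, that is -11.4 kcal/mol, where B3LYP-D3(BJ)/def2-TZVP gives -11.3 kcal/mol; 0.1 kcal/mol apart, inside the margin.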